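From `C[C:5]#[N+:9][S-:6].C[C:8](C)=[CH:1]c1ccco1>>C[C:5]1=[N:9][S:6][C@@H:1](c2ccco2)[C:8]1(C)C`, the bonds to be made are C5-C8 and S6-C1, and no bond is broken outright: C5-N9 and C8-C1 each give up one bond order. As drawn, from left to right, this step is a 1,3-dipolar cycloaddition of a nitrile sulfide to an alkene.

The left-hand molecule, `C[C:5]#[N+:9][S-:6]`, is a chain of three heavy atoms, C5, N9 and S6, with a methyl group on C5. A triple bond joins C5 and N9. N9 carries the formal positive charge, and S6, at the end of the chain, carries the formal negative charge and has no other substituent. The partner, `C[C:8](C)=[CH:1]c1ccco1`, is a trisubstituted alkene. C8 carries two methyl groups. C1 carries one hydrogen and a furan ring, attached through the ring carbon next to the oxygen.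

The ends of the three-atom chain are C5 and S6, and the ends of the alkene are C8 and C1. The pairing as drawn puts C5 on C8, the carbon with the two methyl groups, and S6 on C1, the carbon with the furan ring. C5-C8 forms as a new carbon-carbon bond, and S6-C1 forms as a new sulfur-carbon bond. C5-N9 goes from the triple bond of the reactant to a double bond, and C8-C1 drops to a single bond.

What is new in the product is a five-membered ring of C5, N9, S6, C1 and C8, with no formal charges left. C8 is now a quaternary carbon, and C1, bearing sulfur, hydrogen, the furan ring and C8, is a stereocentre, drawn as one configuration.

On geometries from B3LYP-D3(BJ)/def2-SVP throughout: electronic energies in the gas phase, with barriers from the separated molecules. Between M06-2X/def2-TZVP and ωB97M-V/def2-TZVP this step's barrier moves by -1.3 kcal/mol: from 15.7 kcal/mol to 14.4 kcal/mol. The class's own record, 453 steps computed alike: a median move of -1.4 kcal/mol, eight of ten from -2.0 kcal/mol to -0.9 kcal/mol: this step lies inside that span. For a next step of this class computed alike: add the class's median to the barrier at M06-2X/def2-TZVP and allow for 0.6 kcal/mol: so near the sum came to the barrier at ωB97M-V/def2-TZVP in eight of ten or more of these steps. For this step too the sum came within the allowance: 14.3 kcal/mol, 0.1 kcal/mol from its barrier at ωB97M-V/def2-TZVP.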